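Student: What has to happen in `C(=O)(c1ccccc1C)N(c1[c:7]cc(cn1)F)C[CH:3]=[CH2:9]>>c12[c:7]([CH2:9][CH:3]CN2C(c2c(cccc2)C)=O)cc(F)cn1`, and how hard is it?

Tutor: Take the bonds one at a time. C9-C7 has to form, and C9-C3, the double bond of the allyl group, falls to a single bond. The drawn structures mark no bond as broken. What happens here is an attack of an aryl radical on an allyl group that makes a six-membered ring.

Now look at what stands on the reacting atoms. In the reactant, C7 is the ring carbon that carries the unpaired electron. It belongs to a ring that also holds a nitrogen and a fluorine, and its neighbour in that ring bears the amide nitrogen. The same amide nitrogen carries the allyl group, whose terminal methylene is C9 and whose inner carbon is C3. In the product, C9 is bonded to C7 and the unpaired electron stands on C3.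

Two questions come next. How close are C9 and C7 in the transition state, and what has become of the double bond there? The reactant has C9-C3 of length 1.32 Å at the start of the path. The transition state shows C9-C3 measuring 1.34 Å at the saddle and a C9-C7 distance of 2.33 Å at the transition state. The product has a C9-C3 distance of 1.49 Å at the path's end and a C9-C7 distance of 1.51 Å in the path's last minimum.

So how large is the barrier, and where does the energy of the product lie? Behind both energies and geometries stands OrbMol v2 (a neural network potential). Note that barriers start from the minimum at the start of the path, in gas-phase electronic energy. The ring closure has a 4.1 kcal/mol barrier. The step comes out with a -40.6 kcal/mol reaction energy, from start to end of the path. The path began from a single starting conformer. The potential was trained to match ωB97M-V/def2-TZVPD.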